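The forecaster could see the two drawn structures, `C[O:8][CH2:3][C:2](N)(N)[CH2:1]O` and `C[O:8][C:2](N)(N)[CH2:3][CH2:1]O`, the list of bonds that change, and the method to be applied; no energy, no length and no bond order was available to it. What the drawing itself shows is quickly told. C2 carries two amino groups, the hydroxymethyl carbon C1 and the methylene carbon C3, and C3 in turn carries the methoxy oxygen O8. On the way to the product C2-C1 breaks and C3-C1 forms, while C3-O8 breaks and C2-O8 forms. The link between C2 and C3 is drawn unchanged on both sides, so the two groups exchange places across it, and the reacting atoms form a ring of four atoms at the transition state.

From this the forecaster reasoned that two groups migrating across the same pair of carbons in one event would be an orbitally awkward process. It reasoned that the lone pairs of the two amino groups could support C2 as its bond to C1 lengthens, and that this support would ease the climb without removing the cost of the four-centre arrangement. The barrier was therefore expected to remain above that of ordinary pericyclic shifts. For the geometry, the forecaster assumed that both breaking bonds should be about midway through their change at the saddle point. It expected the carbon-carbon bond to stretch further in absolute terms, since it thought of that bond as the longer one from the start, and it expected the carbon-oxygen bond to stay somewhat shorter. The forecaster pictured each migrating group midway between its two anchors, and it concluded that the transition state should lie in the middle of the path even though the product was thought to be the more stable side.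

The geometry comes first. The carbon-carbon bond that is given up starts from a C2-C1 distance of 1.54 Å at the reactant end of the path, and the optimised saddle point has a C2-C1 distance of 2.27 Å at the transition state. For this length, the forecast of 2.15 Å for C2-C1 is 0.12 Å shorter than the calculated value and counts as a hit. The carbon-oxygen bond begins at a C3-O8 distance of 1.41 Å at the reactant end of the path and reaches a C3-O8 distance of 1.98 Å at the transition state. The forecast of 2.00 Å for C3-O8 is 0.02 Å longer than the calculated value and counts as a hit. The two new contacts complete the four-membered arrangement, with a C3-C1 distance of 2.10 Å and a C2-O8 distance of 2.48 Å. The methoxy oxygen thus lies nearer to C3 than the midway position that the forecaster pictured.

The energy is the next question, and a convention is needed for it: energies are given in electronic energy at B3LYP-D3(BJ)/def2-SVP in the gas phase, unless something else is named, and a barrier is counted from the minimum at the reactant end of the path. The climb from `COCC(N)(N)CO` to the saddle point comes out as a 79.5 kcal/mol barrier in electronic energy above the minimum at the reactant end of the path at B3LYP-D3(BJ)/def2-SVP in the gas phase. On the height of this climb, the blind forecast of 60.0 kcal/mol for the barrier in electronic energy above the minimum at the reactant end of the path at B3LYP-D3(BJ)/def2-SVP in the gas phase lies 19.5 kcal/mol under the calculated value. The other end of the path lies at a reaction energy in electronic energy between the minima at the two ends of the path at B3LYP-D3(BJ)/def2-SVP in the gas phase that comes to -8.5 kcal/mol.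

There remains the matter of how far each bond has come at the saddle point. In what follows, charges are IAO charges and bond orders are Wiberg bond orders in the IAO basis. Of the two bonds being given up, C2-C1 has covered 75% of the way to its product bond order at the transition state, and C3-O8 has covered 68% of the way to its product bond order. By this measure, both are further along than the forecaster's guess of about midway. Of the two bonds being made, C3-C1 has covered 38% of the way to its product bond order, whereas C2-O8 has covered 5% of the way to its product bond order. The calculation also resolves the course of the methoxy transfer: along the path C2-O8 lags behind C3-O8, and the path has a single stage. Across the whole ring, on average the four forming and breaking bonds stand at 47% of their change in bond order at the transition state. As to where the saddle point stands on the path, the blind forecast that the transition state would be central holds: this is a central transition state.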